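`[H]/[N:6]=[C:7](\N)[N:1]1[N:4]=[CH:3]1`

Student: If I quote a barrier for this ring expansion, how much does the number depend on the level at which it is taken?

Tutor: Let us begin with the bonds. N6-C3 forms and C3-N1 breaks; those are the two changes that the drawn structures demand. The starting molecule is `[H]/[N:6]=[C:7](\N)[N:1]1[N:4]=[CH:3]1`. Read it slowly. N1, N4 and C3 make a ring of three atoms, with a double bond drawn between N4 and C3. N1 also carries C7 outside that ring, and C7 holds two nitrogens: an amino group and the imine nitrogen N6 with its single hydrogen. The product is `N[c:7]1[nH:6][cH:3][n:4][n:1]1`, a ring of five atoms running C7, N6, C3, N4, N1. So C3 leaves N1 and is taken up by N6, while N4 stays attached to both of its neighbours and the amino group stays on C7. At the saddle point the reacting atoms N6, C7, N1 and C3 form a ring of four atoms.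

Now the energies need a convention: barriers are counted from the minimum at the reactant end of the path; unless something else is named they are given in electronic energy, in the gas phase, at B3LYP-D3(BJ)/def2-SVP. The saddle point and the minima on both sides of it were optimised at that level, and each further level is a single point on those structures.

That leaves your question in three parts. What happens to the barrier when the dispersion correction is left out? What happens on going to M06-2X/def2-TZVP? And what on going to ωB97M-V/def2-TZVP?

Take the shifts one at a time, in that order. For the uncorrected level the calculation finds that, in electronic energy in the gas phase, the change from B3LYP-D3(BJ)/def2-SVP to B3LYP/def2-SVP//B3LYP-D3(BJ)/def2-SVP moves the barrier, counted from the minimum at the reactant end of the path, by 0.4 kcal/mol, which counts as about the same. For the second level, in electronic energy in the gas phase, the change from B3LYP-D3(BJ)/def2-SVP to M06-2X/def2-TZVP//B3LYP-D3(BJ)/def2-SVP moves the barrier, counted from the minimum at the reactant end of the path, by 0.7 kcal/mol, which counts as about the same. For the third, in electronic energy in the gas phase, the change from B3LYP-D3(BJ)/def2-SVP to ωB97M-V/def2-TZVP//B3LYP-D3(BJ)/def2-SVP moves the barrier, counted from the minimum at the reactant end of the path, by 0.3 kcal/mol, which counts as about the same.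

How high, then, is the climb itself at each level? According to the calculations, with the saddle point and the minima on both sides kept as optimised at B3LYP-D3(BJ)/def2-SVP, the barrier in electronic energy above the minimum at the reactant end of the path in the gas phase comes to 32.4 kcal/mol at B3LYP-D3(BJ)/def2-SVP, 32.0 kcal/mol at B3LYP/def2-SVP, 33.1 kcal/mol at M06-2X/def2-TZVP and 32.0 kcal/mol at ωB97M-V/def2-TZVP.

The other end of the path is a separate question: how much energy separates the small ring from the ring of five atoms? At the level of the geometries the calculation gives a -65.0 kcal/mol reaction energy in electronic energy between the minima at the two ends of the path at B3LYP-D3(BJ)/def2-SVP in the gas phase. Leaving the correction out gives a -65.0 kcal/mol reaction energy in electronic energy between the minima at the two ends of the path at B3LYP/def2-SVP//B3LYP-D3(BJ)/def2-SVP in the gas phase. The next level in the row yields a -63.1 kcal/mol reaction energy in electronic energy between the minima at the two ends of the path at M06-2X/def2-TZVP//B3LYP-D3(BJ)/def2-SVP in the gas phase. The remaining level yields a -62.8 kcal/mol reaction energy in electronic energy between the minima at the two ends of the path at ωB97M-V/def2-TZVP//B3LYP-D3(BJ)/def2-SVP in the gas phase.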